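Question: for the step `N[CH:1](C[CH:4]=O)[CH:5]=O>>N[CH:1]1C[C:4]1=O.O=[CH2:5]`, how high is the barrier, how long are the two changing carbon-carbon bonds at the saddle point, and where on the path does that saddle point lie?

The forecaster pictured one move in which four atoms, C1, C5, H4 and C4, would exchange their bonds around a small cycle. As drawn, the reactant `N[CH:1]([CH:5]=O)C[CH:4]=O` carries two aldehyde groups. One formyl carbon, C5, sits directly on C1, the carbon that bears the amino group. The other, C4, is joined to C1 through a methylene carbon and carries H4. In the products C5 has left with the former H4 as `C=O`, and C1 and C4 are bonded to each other in the three-membered ring of `NC1CC1=O`.

The forecaster reasoned that nothing in the reactant prepares this exchange. It reasoned that two carbons kept apart by the methylene carbon would have to be drawn together while a hydrogen crosses a narrow array with poor orbital overlap. The forecaster judged such an exchange to be costly in itself, and it thought that the product side would add to the cost. The forecaster argued that an ordinary carbon-carbon single bond would be traded for a bond in a small ring with distorted angles at the carbonyl carbon. Help from the amino group and from the carbonyl group was expected to be slight against these penalties. The barrier should therefore lie above the ordinary range of pericyclic steps. The forecaster inferred that the saddle point should look like the product, with the new ring bond well on its way and the bond to the leaving carbon stretched somewhat beyond it. It thought the transition state would be late.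

Now the geometry. The reacting atoms form a ring of four atoms at the saddle point, which has a single imaginary frequency of 840i cm-1. In that mode C5-H4 makes up 45% of the stretching of the four forming and breaking bonds in the imaginary mode, and C4-H4 makes up 45% of the stretching of the four forming and breaking bonds in the imaginary mode. The ring-closing bond comes next: the optimised structure has C1-C4 at 1.74 Å at the transition state, against C1-C4 at 1.47 Å at the product end of the path. The blind forecast of 1.95 Å for C1-C4 at the transition state came out 0.21 Å too long. The bond to the departing formyl carbon starts as C1-C5 at 1.53 Å at the reactant end of the path, and the saddle point shows C1-C5 at 2.32 Å at the transition state. For this distance, the forecast of 2.05 Å for C1-C5 came out 0.27 Å too short. The hydrogen sits between its two carbons, with C5-H4 at 1.32 Å and C4-H4 at 1.33 Å.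

The energy is the next question. One convention applies throughout: unless something else is named, an energy here is an electronic energy at ωB97M-V/def2-TZVP on geometries from B3LYP-D3(BJ)/def2-SVP in the gas phase, and a barrier is counted from the minimum at the reactant end of the path. The two ends of the path are separated by a 47.8 kcal/mol reaction energy in electronic energy between the minima at the two ends of the path at ωB97M-V/def2-TZVP//B3LYP-D3(BJ)/def2-SVP in the gas phase. Two other functionals give a 90.8 kcal/mol barrier in electronic energy above the minimum at the reactant end of the path at B3LYP-D3(BJ)/def2-SVP in the gas phase and a 93.5 kcal/mol barrier in electronic energy above the minimum at the reactant end of the path at M06-2X/def2-TZVP//B3LYP-D3(BJ)/def2-SVP in the gas phase. The climb to the saddle point comes out as a 95.4 kcal/mol barrier in electronic energy above the minimum at the reactant end of the path at ωB97M-V/def2-TZVP//B3LYP-D3(BJ)/def2-SVP in the gas phase. The blind forecast of 72.0 kcal/mol for the barrier in electronic energy above the minimum at the reactant end of the path at ωB97M-V/def2-TZVP//B3LYP-D3(BJ)/def2-SVP in the gas phase came out 23.4 kcal/mol too low.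

What remains is the place of the saddle point on the path, and that is read from bond orders. A word on terms: by bond order is meant the Wiberg bond order in the IAO basis, by charge the IAO charge, at B3LYP-D3(BJ)/def2-SVP. For the bond to the leaving carbon, C1-C5 has made 76% of its change in bond order at the transition state, and for the ring bond C1-C4 has made 58% of its change in bond order. For the two bonds to the hydrogen, C4-H4 has made 55% of its change in bond order, and C5-H4 has made 50% of its change in bond order. The path has a single stage, and on average the four forming and breaking bonds stand at 60% of their change in bond order at the transition state. As to position, the blind forecast that the transition state would be late does not hold: the saddle point is central.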